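Begin at the reactant end of the path, before any bond has started to change. Take the reaction as drawn: `FC/[C:1](=[O+:8]/[O-:3])[CH2:5]F>>FC/[C:1]([O:8][OH:3])=[CH:5]/F`. The step drawn here, read from left to right, is a 1,4-shift of a hydrogen from the syn alkyl group of a carbonyl oxide to its end oxygen.

What do you have on the left? The reactant `[O-:3][O+:8]=[C:1](CF)[CH2:5]F` is a neutral molecule that carries two formal charges. Its central carbon, C1, has a double bond to O8. O8 bears the positive charge and is joined to O3, the end oxygen, which bears the negative charge. What else sits on C1? Two fluoromethyl groups. One of them has no labels on its atoms, and you will find it drawn the same way on both sides. The other is built on C5, the syn alkyl group of this step, and C5 holds a fluorine, H5 and one further hydrogen.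

Which atoms take part, then? Follow the chain from H5: it starts on C5, and from C5 you walk to C1, on to O8, and on to O3. H5 leaves one end of that chain and arrives at the other. The H5-C5 bond breaks and the H5-O3 bond forms. Those are the two bonds drawn as breaking and forming. Does the chain between them stay as it was? Look at the drawing: C5-C1 rises to a double bond, and C1-O8 drops to a single bond.

Now read the right-hand side, the product `[OH:3][O:8]/[C:1](=[CH:5]\F)CF`. Both formal charges are gone. O3 now bears the former H5, and with O8 it makes a hydroperoxy group that stands on C1. C1 still carries the unlabelled fluoromethyl group. C5 has its fluorine and its remaining hydrogen, so a fluorine stands directly on the carbon-carbon double bond of the product.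

What sits at the reacting atoms, in sum? A fluorine stands on C5, the carbon that gives up H5. The neighbouring carbon, C1, bears the second fluoromethyl group. O3, the atom that receives H5, is bonded to O8 and to nothing else in the reactant.

How far a bond has come means the share that it has made of its change in Wiberg bond order between the path's two ends; energies are electronic, at B3LYP-D3(BJ)/def2-SVP, in the gas phase, counted from the minimum at the reactant end of the path. The step has a barrier of 21.8 kcal/mol and a reaction energy of -23.7 kcal/mol. The saddle point in numbers: H5-O3 1.35 Å (bond order 0.40) and H5-C5 1.37 Å (bond order 0.48). On the mean the two forming and breaking bonds have come 47% of their way at the saddle point; the 54 steps of its class computed alike show a median of 44%, eight of ten between 42% and 48%: this step lies at the upper edge of that span, within a point of its end. Of these steps the half with a reaction energy of -17.3 kcal/mol or under has its saddle points at a median of 43%, the other half at 46%: 3 points apart, the more downhill half the less far along, but step by step the tie is weak (a correlation of +0.27 between reaction energy and progress; under +0.50): in this class the two halves do not part clearly; this step is of the more downhill half. Three classes computed alike, in the order of their median reaction energies, each with that median and with the median of how far the bonds have come at its saddle points: 789 steps of the kind a 1,3-dipolar cycloaddition of a nitrile sulfide to an alkene: -35.1 kcal/mol, 27%; this step's own class, 54 steps: -17.3 kcal/mol, 44%; 133 steps of the kind an uncatalysed transfer of two hydrogens from an alcohol to a carbonyl group: +6.0 kcal/mol, 51%. Eight of ten or more of the steps of this step's class keep within 4 points of its median; allow for as much on a next step of the class. At the more reliable ωB97M-V/def2-TZVP the median reaction energy for the 1,3-dipolar cycloaddition of a nitrile sulfide to an alkene would be about -45 kcal/mol in place of -35.1 kcal/mol.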